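The question is how high the barrier of the step `Fc1cc(F)cc([C:5]#[N+:2][S-:3])c1.CC(C)(C)[C:9]#[CH:6]>>CC(C)(C)[c:9]1[c:5](-c2cc(F)cc(F)c2)[n:2][s:3][cH:6]1` stands and what its transition state looks like.

The forecaster reasoned that two strong sigma bonds would replace two pi bonds and that the step would be strongly exothermic. It reasoned that the transition state should therefore come early along the path, with both forming bonds still long.

The step drawn here, read from left to right, is a 1,3-dipolar cycloaddition of a nitrile sulfide to an alkyne. Partner A is `Fc1cc(F)cc([C:5]#[N+:2][S-:3])c1`, which bears N2, S3 and C5, and partner B is `[CH:6]#[C:9]C(C)(C)C`, which bears C6 and C9. Partner A joins C5 to N2 by a triple bond and N2 to S3 by a single bond, with a positive formal charge on N2 and a negative one on S3. C5 carries the difluorophenyl ring. Partner B has a triple bond between C6 and C9, with a hydrogen on C6 and a tert-butyl group on C9. The drawn product `CC(C)(C)[c:9]1[cH:6][s:3][n:2][c:5]1-c1cc(F)cc(F)c1` holds a five-membered ring. Two bonds form, C5-C9 and S3-C6.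

The forecaster judged C5 to be the more electrophilic end of the dipole. It expected C5-C9 to be the more developed of the two bonds. It thought the tert-butyl group would make C9 slightly richer in electrons, which would favour its union with C5, but that premise is probably mistaken, as an alkyl group usually enriches the far carbon of an alkyne, here C6. The forecaster reasoned that the sulfur would be soft and large, and that its diffuse orbitals would start bonding at long range. It expected S3-C6 at the transition state to be considerably longer than C5-C9. The forecaster thought this dipole quite reactive, and it expected the difluorophenyl group to lower the empty orbital of the dipole. It concluded that both points should ease the barrier.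

What does the saddle point look like in the calculation? The optimisation locates a structure with a single imaginary frequency of 355i cm-1, and the path runs in one stage. The first length to look at joins the two carbon ends. The optimised structure has a C5-C9 distance of 2.46 Å at the transition state. The forecast of 2.25 Å for C5-C9 came out 0.21 Å too short. At the sulfur end the same geometry shows an S3-C6 distance of 2.58 Å. The forecast of 2.60 Å for S3-C6 came out 0.02 Å too long, which counts as a hit. C5-C9 makes up 67% of the stretching of the two forming bonds in the imaginary mode, and S3-C6 makes up 33% of the stretching of the two forming bonds in the imaginary mode.

The next quantity is the bond order, and by bond order is meant the Wiberg bond order in the IAO basis, at B3LYP-D3(BJ)/def2-SVP. The saddle point carries a C5-C9 bond order of 0.22 at the transition state and an S3-C6 bond order of 0.27. The triple bonds drawn in partner A and partner B show a C5-N2 bond order of 2.16 and a C9-C6 bond order of 2.59. Measured against the whole path, C5-C9 stands at 18% of its change in bond order, and S3-C6 stands at 22% of its change in bond order. On average the two forming bonds stand at 20% of their change in bond order, with a synchronicity of 0.90 at the transition state. As for the position of the saddle point on the path, the blind forecast that the transition state would be early holds: the saddle point is early. Along the path S3-C6 and C5-C9 change together. The path ends at a C5-C9 distance of 1.45 Å at the product end of the path and an S3-C6 distance of 1.72 Å.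

What remains is the energy of the step. Unless something else is named, an energy here is an enthalpy at ωB97M-V/def2-TZVP on geometries from B3LYP-D3(BJ)/def2-SVP in the gas phase, and a barrier is counted from the separated molecules. The overall step comes to a reaction energy of -80.4 kcal/mol in enthalpy between the separate, relaxed molecules of the two sides at ωB97M-V/def2-TZVP//B3LYP-D3(BJ)/def2-SVP in the gas phase. Turning to the frontier orbitals of the two partners, the gap from the HOMO of partner B to the LUMO of partner A at B3LYP-D3(BJ)/def2-SVP, 4.9 eV, is smaller than the gap from the HOMO of partner A to the LUMO of partner B at B3LYP-D3(BJ)/def2-SVP, 7.4 eV. The cost of reaching the saddle point can be split into distortion and interaction. The 15.1 kcal/mol of electronic energy to distort partner A, the 13.2 kcal/mol of electronic energy to distort partner B and the electronic interaction energy of -16.4 kcal/mol between them add up to the barrier of 11.9 kcal/mol in electronic energy above the separated molecules at B3LYP-D3(BJ)/def2-SVP in the gas phase. For the climb named in the question, the calculation arrives at a barrier of 15.5 kcal/mol in enthalpy above the separated molecules at ωB97M-V/def2-TZVP//B3LYP-D3(BJ)/def2-SVP in the gas phase. The blind forecast of 16.0 kcal/mol for the barrier in enthalpy above the separated molecules at ωB97M-V/def2-TZVP//B3LYP-D3(BJ)/def2-SVP in the gas phase came out 0.5 kcal/mol too high, which counts as a hit.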